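`c1c(F)ccc([C@@H](Oc2ccc(cc2)C#N)[CH2:3][CH:8]2[CH2:2][CH2:7][NH:5][CH2:4][CH2:1]2)c1`

The part that moves is the saturated amine ring C1-C4-N5-C7-C2-C8, with C8 bonded back to C1, and you can find it at the end of the chain in this drawing: `c1c(F)ccc([C@@H](Oc2ccc(cc2)C#N)[CH2:3][CH:8]2[CH2:2][CH2:7][NH:5][CH2:4][CH2:1]2)c1`

The step is a piperidine ring passing out of its chair. What sits on the ring at the start? In the chair, H5 on N5 is axial and C3 on C8 is equatorial. Follow the chain outward from C3 and you reach a carbon that carries a fluorophenyl ring and an ether oxygen, and that oxygen leads on to a cyanophenyl ring. Where does the ring travel? From the chair the ring moves to a twist-boat. Behind both energies and geometries stands OrbMol v2 (a neural network potential).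

The forecaster, given only the drawing and the motion, began from the familiar cost of forcing a saturated ring of this kind out of its chair, reasoning that a half-chair-like transition state eclipsed bonds along part of the ring and that the twist-boat kept some of that torsional strain. Swapping a ring carbon for N5 seemed to soften the motion: the carbon–nitrogen bonds were shorter, but N5 carried a single hydrogen and a lone pair, which left fewer eclipsing contacts around it, and the forecaster placed the barrier a little below that of the all-carbon ring. H5 started axial, which the forecaster judged probably a little less favourable than equatorial in the gas phase, and that lifted the reference and trimmed both answers a touch. C3 started equatorial and seemed able to stay roughly pseudo-equatorial in the twist-boat, adding little strain, although it crowded C8 during the distortion and offset some of the softening. The aryl rings and the ether oxygen lay well away from N5, and unless the chain refolded, the forecaster saw no significant stabilisation from attractive contacts or hydrogen bonding. The fluorine and nitrile groups looked too remote to matter.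

Now you can turn to the calculation. The potential approximates ωB97M-V/def2-TZVPD. Follow the ring step by step, from the chair to the twist-boat. Gas-phase electronic energy is meant, measured from the starting minimum. The ring leaves the chair over an 11.6 kcal/mol barrier. A single starting conformer underlies the barrier. The second minimum sits 6.1 kcal/mol above the first. The twist-boat keeps a return barrier of 5.5 kcal/mol. How does the ring change shape along the way? The total pucker of the ring goes from 0.54 Å in the chair to 0.56 Å at the transition state and to 0.77 Å in the twist-boat. And what happens at the nitrogen? The sum of the three bond angles at N5 moves from about 330° through 332° in the transition structure to about 335°. How did the forecast fare? The guess of 10.0 kcal/mol for the barrier came out 1.6 kcal/mol too low. The forecast of 5.2 kcal/mol for the end minus the start came out 0.9 kcal/mol too low. The step ends before the other chair, which was left out.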